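`C=CC[N:6]=[N+:9]=[N-:7].Brc1ccc([C:5]#[CH:1])cc1`

Two bonds have to be made, N6-C5 and N7-C1, and no bond is drawn as breaking. The reaction as drawn is `C=CC[N:6]=[N+:9]=[N-:7].Brc1ccc([C:5]#[CH:1])cc1>>C=CC[n:6]1[n:9][n:7][cH:1][c:5]1-c1ccc(Br)cc1`. The azide `C=CC[N:6]=[N+:9]=[N-:7]` carries its allyl group on N6, with N9 in the middle of the chain and N7 at its free end. N9 bears the formal positive charge and N7 the formal negative charge. The alkyne `Brc1ccc([C:5]#[CH:1])cc1` has the triple bond C5-C1, where C5 carries the bromophenyl ring and C1 carries a hydrogen. N6 and N7 are the two ends of the azide chain, and C5 and C1 are the two ends of the triple bond. Each end of the chain is paired with one end of the triple bond. In the drawn product `C=CC[n:6]1[n:9][n:7][cH:1][c:5]1-c1ccc(Br)cc1`, N6 is joined to C5 and N7 to C1, so a ring closes through N6, N9, N7, C1 and C5. That ring has five members. The bonds N6-N9, N9-N7 and C5-C1 remain as links of this ring. The allyl double bond and the carbon-bromine bond stand untouched on both sides of the arrow.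

As drawn, from left to right, this step is a 1,3-dipolar cycloaddition of an azide to an alkyne.

Two conventions apply to what comes. The setting, unless another is named: electronic energy, B3LYP-D3(BJ)/def2-SVP, the gas phase, with a barrier measured from the complex of the two partners. By bond order is meant the Wiberg bond order in the IAO basis, by charge the IAO charge.

The atoms to watch are N6 and C5, and N7 and C1. What distance and what bond order does each pair show on the stretch of the path in which the bonds change? 2% into the stretch of the path in which the bonds change, the electronic energy at B3LYP-D3(BJ)/def2-SVP in the gas phase stands at 12.0 kcal/mol above the complex of the two partners; N6-C5 is 2.48 Å long (bond order 0.07), N7-C1 is 2.48 Å long (0.08).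

The next matter is the saddle point between the two ends of the path. Where does the transition state lie? The transition state is reached at 30% of the stretch of the path in which the bonds change.

How far have the two forming bonds come there? At the transition state the two forming bonds stand, on average, at 22% of their change in bond order; under 40% counts as early and over 60% as late, so it is early; the per cent of the stretch measures something else, the place on the way.

How high does the transition state stand? The climb comes out as a barrier that comes to 18.6 kcal/mol above the complex of the two partners, in electronic energy at B3LYP-D3(BJ)/def2-SVP in the gas phase. Beside it stands a barrier that comes to 22.7 kcal/mol above the complex of the two partners, in electronic energy at ωB97M-V/def2-TZVP//B3LYP-D3(BJ)/def2-SVP in the gas phase. The path runs in one stage.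

The atoms to look at are again N6, C5, N7 and C1, now on the stretch beyond the transition state. What lengths and bond orders do N6-C5 and N7-C1 show there? 76% into the stretch of the path in which the bonds change, the electronic energy at B3LYP-D3(BJ)/def2-SVP in the gas phase stands at 23.0 kcal/mol below the complex of the two partners; N6-C5 is 1.75 Å long (bond order 0.86), N7-C1 is 1.57 Å long (1.05). The point at 76% of that stretch is not the path's end: its energy stands 44.1 kcal/mol above the minimum at the product end of the path. The calculation gives a reaction energy that comes to -67.1 kcal/mol between the minima at the two ends of the path, in electronic energy at B3LYP-D3(BJ)/def2-SVP in the gas phase.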